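`CC[C:3]1=[CH:4][CH2:7][C:5](=O)[O:6][C@@H:9]1c1ccccc1`

Student: Which number is "the barrier" of this step?

Tutor: Start with the bonds. C7-C5 breaks and C9-O6 breaks, and as drawn no new pair of atoms is joined. Here is the step: `CC[C:3]1=[CH:4][CH2:7][C:5](=O)[O:6][C@@H:9]1c1ccccc1>>CC/[C:3]([CH:4]=[CH2:7])=[CH:9]/c1ccccc1.O=[C:5]=[O:6]`. As drawn, from left to right, this step is a retro-hetero-Diels-Alder loss of carbon dioxide from a 3,6-dihydro-2-pyranone to a diene.

The reactant has a six-membered ring. Going round it from C3, we meet C4, C7, C5, O6 and C9. An ethyl group stands on C3, a phenyl group stands on C9, and C5 carries a carbonyl oxygen. With both ring bonds broken, C5 leaves with its two oxygens as carbon dioxide, and O6-C5 rises to a double bond. In the carbon chain left behind, C4-C3 drops to a single bond, and C7-C4 and C3-C9 each rise to a double bond.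

How high is the saddle point of this change above the reactant? And how far does that figure move when the kind of energy changes? Before any figure, we fix the convention: the level is ωB97M-V/def2-TZVP//B3LYP-D3(BJ)/def2-SVP in the gas phase and the energies are given in electronic energy, unless something else is named; a barrier is counted from the reactant at its lowest located minimum. On that footing the calculation gives a barrier of 46.7 kcal/mol in electronic energy above the reactant at its lowest located minimum at ωB97M-V/def2-TZVP//B3LYP-D3(BJ)/def2-SVP in the gas phase.

Now let us walk through the kinds of energy, one at a time. The first stop is a barrier of 44.1 kcal/mol in electronic energy with zero-point energy above the reactant at its lowest located minimum at ωB97M-V/def2-TZVP//B3LYP-D3(BJ)/def2-SVP in the gas phase. Next comes a barrier of 44.4 kcal/mol in enthalpy above the reactant at its lowest located minimum at ωB97M-V/def2-TZVP//B3LYP-D3(BJ)/def2-SVP in the gas phase. Then we reach a barrier of 44.4 kcal/mol in free energy (harmonic, 1 atm) above the reactant at its lowest located minimum at ωB97M-V/def2-TZVP//B3LYP-D3(BJ)/def2-SVP in the gas phase. Told as a shift, going from electronic energy to free energy (harmonic, 1 atm) at B3LYP-D3(BJ)/def2-SVP in the gas phase lowers the barrier, counted from the reactant at its lowest located minimum, by 2.3 kcal/mol.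

Low modes can be treated another way, and the calculation then arrives at a barrier of 44.1 kcal/mol in free energy (low modes after Grimme, 1 atm) above the reactant at its lowest located minimum at ωB97M-V/def2-TZVP//B3LYP-D3(BJ)/def2-SVP in the gas phase. Told as a shift once again, going from electronic energy to free energy (low modes after Grimme, 1 atm) at B3LYP-D3(BJ)/def2-SVP in the gas phase lowers the barrier, counted from the reactant at its lowest located minimum, by 2.6 kcal/mol.

The standard state of a free energy is the reference to which every species is referred, a chosen gas pressure or a chosen concentration of dissolved species. Changing that reference is the final move. For the harmonic treatment it brings a barrier of 44.4 kcal/mol in free energy (harmonic, 1 M) above the reactant at its lowest located minimum at ωB97M-V/def2-TZVP//B3LYP-D3(BJ)/def2-SVP in the gas phase. For the treatment of low modes it brings a barrier of 44.1 kcal/mol in free energy (low modes after Grimme, 1 M) above the reactant at its lowest located minimum at ωB97M-V/def2-TZVP//B3LYP-D3(BJ)/def2-SVP in the gas phase.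

Whichever figure you quote, name its kind beside it. And where does the step lead?

The step has a -0.4 kcal/mol reaction energy in electronic energy between the minima at the two ends of the path at B3LYP-D3(BJ)/def2-SVP in the gas phase.

It also has a 2.1 kcal/mol reaction energy in electronic energy between the minima at the two ends of the path at ωB97M-V/def2-TZVP//B3LYP-D3(BJ)/def2-SVP in the gas phase.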